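In the diene `C=C/C=C/F`, written with labels as `F/[CH:3]=[CH:1]/[CH:9]=[CH2:8]`, the fluorine atom sits on the terminal carbon C3, while the other terminus, C8, is an unsubstituted methylene end. In between stand C1 and C9. The partner `O=C1C=CC(=O)C(Br)=C1`, with labels `O=C1C=CC(=O)[CH:5]=[C:7]1Br`, is a six-membered ring that carries two carbonyl groups and two ring double bonds. Only one of these double bonds takes part, C7-C5. C7 bears the bromine atom and C5 a hydrogen atom, and each of the two is bonded to one carbonyl carbon.

The product `O=C1C=CC(=O)[C@@:7]2(Br)[CH2:8][CH:9]=[CH:1][C@H:3](F)[C@@H:5]12` tells which bonds must change. C8-C7 forms and C3-C5 forms, so the methylene end is joined to the carbon that bears bromine and the carbon that bears fluorine to its neighbour. C8-C9, C1-C3 and C7-C5 each drop to a single bond, and C9-C1 rises to a double bond. At the saddle point the reacting atoms form a ring of six atoms, and its shape is exo. This saddle point and the minima on both sides were optimised at B3LYP-D3(BJ)/def2-SVP in the gas phase; the other levels enter as single points on those geometries.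

How high is the barrier of this step, and how does the number depend on the level that is named with it? On the convention, what follows is electronic energy at B3LYP-D3(BJ)/def2-SVP in the gas phase wherever nothing else is named, with each barrier counted from the separated molecules. With the basis set exchanged, in electronic energy in the gas phase, the change from B3LYP-D3(BJ)/def2-SVP to B3LYP-D3(BJ)/def2-TZVP//B3LYP-D3(BJ)/def2-SVP raises the barrier, counted from the separated molecules, by 4.1 kcal/mol. For the remaining level, in electronic energy in the gas phase, the change from B3LYP-D3(BJ)/def2-SVP to M06-2X/def2-TZVP//B3LYP-D3(BJ)/def2-SVP raises the barrier, counted from the separated molecules, by 5.9 kcal/mol.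

The barriers themselves come next, level by level. The geometry's own level yields a barrier in electronic energy above the separated molecules at B3LYP-D3(BJ)/def2-SVP in the gas phase that comes to 12.0 kcal/mol. The single points of the second level give a barrier in electronic energy above the separated molecules at B3LYP-D3(BJ)/def2-TZVP//B3LYP-D3(BJ)/def2-SVP in the gas phase that comes to 16.0 kcal/mol. The third level's value is a barrier in electronic energy above the separated molecules at M06-2X/def2-TZVP//B3LYP-D3(BJ)/def2-SVP in the gas phase that comes to 17.9 kcal/mol.

What does the step release at each of the three levels? For the geometry's own level the calculation finds a reaction energy in electronic energy between the separate, relaxed molecules of the two sides at B3LYP-D3(BJ)/def2-SVP in the gas phase that comes to -42.4 kcal/mol. Then comes a reaction energy in electronic energy between the separate, relaxed molecules of the two sides at B3LYP-D3(BJ)/def2-TZVP//B3LYP-D3(BJ)/def2-SVP in the gas phase that comes to -34.6 kcal/mol. The series closes with a reaction energy in electronic energy between the separate, relaxed molecules of the two sides at M06-2X/def2-TZVP//B3LYP-D3(BJ)/def2-SVP in the gas phase that comes to -41.6 kcal/mol.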